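What a forecaster could see of this step was limited to the structures, the bonds that change, the level and the medium, along with the questions asked; no number from the calculation reached it. The reaction as drawn is `COc1cccc([C@H:3]([CH2:5][CH:7]=[CH2:4])[CH:6]=[CH2:2])c1>>COc1cccc(/[CH:3]=[CH:6]/[CH2:2][CH2:4][CH:7]=[CH2:5])c1`. The step drawn here, read from left to right, is a Cope rearrangement.

C3 carries the meta-methoxyphenyl ring, a vinyl arm ending in C6 and C2, and an allyl arm running through C5 and C7 to C4. The bond C5-C3 breaks and the bond C4-C2 forms, joining the two terminal alkene carbons. C3-C6 and C7-C5 each rise to a double bond, while C6-C2 and C4-C7 each drop to a single bond. The height of the barrier and the distances at the saddle point cannot be read from this drawing.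

From these structures the forecaster reasoned that the aryl group on C3 would stabilise partial radical character at that end of the breaking bond. The forecaster argued that this would encourage the breaking of C5-C3 to run ahead and would loosen the whole structure. It expected both partial bonds to be longer than in the unsubstituted parent diene. It expected C4-C2 to lag furthest behind, with no stabilising substituent at either end. The forecaster expected the step to be downhill, because the product would gain conjugation between the aryl ring and the new double bond. It reasoned that a downhill step with such a substituent should have a barrier below that of the unsubstituted parent. The forecaster concluded that the transition state would be early, lying before the midpoint of the path.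

The calculation takes up these matters one at a time. Along the path the bonds change in one stage. At the saddle point the six atoms of the reacting ring, C3, C6, C2, C4, C7 and C5, lie roughly as in the chair form of cyclohexane.

The breaking bond is the natural place to begin. The optimised reactant has a C5-C3 distance of 1.55 Å at the reactant end of the path, and the optimised saddle point has a C5-C3 distance of 2.12 Å at the transition state. The forecast of 2.10 Å for C5-C3 turned out 0.02 Å too short, which counts as a hit. The closing bond comes next. The product has a C4-C2 distance of 1.55 Å at the product end of the path, and the saddle point has a C4-C2 distance of 2.20 Å at the transition state. The forecast of 2.25 Å for C4-C2 turned out 0.05 Å too long, which counts as a hit. C5-C3 at the transition state, 2.12 Å, is shorter than C4-C2, 2.20 Å.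

How far have the bonds come at the saddle point? For this question, the bond orders are of Wiberg's kind, in the IAO basis and the charges are IAO charges, at B3LYP-D3(BJ)/def2-SVP. The bond that closes and the bond that breaks stand at a C4-C2 bond order of 0.39 at the transition state and a C5-C3 bond order of 0.44. On the allyl side of the ring the computed structure shows a C7-C5 bond order of 1.42 and a C4-C7 bond order of 1.49. On the side of the vinyl arm it shows a C3-C6 bond order of 1.36 and a C6-C2 bond order of 1.52. C4-C2 stands at 40% of its change in bond order, and C5-C3 stands at 54% of its change in bond order. On average the two forming and breaking bonds stand at 47% of their change in bond order. As for the place of the saddle point along the path, the blind forecast that the transition state would be early does not hold: the saddle point is central.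

The charges can be read atom by atom, each beside its value in the reactant. The carbon bearing the ring has a charge of -0.09 e on C3 at the reactant end of the path and a charge of -0.11 e on C3 at the transition state. Its partner in the breaking bond has a charge of -0.23 e on C5 at the reactant end of the path and a charge of -0.25 e on C5 at the transition state. One carbon of the closing bond has a charge of -0.29 e on C4 at the reactant end of the path and a charge of -0.26 e on C4 at the transition state. The other has a charge of -0.29 e on C2 at the reactant end of the path and a charge of -0.26 e on C2 at the transition state.

That leaves the energies. The level is ωB97M-V/def2-TZVP//B3LYP-D3(BJ)/def2-SVP in the gas phase, the energies are given in electronic energy and a barrier is counted from the minimum at the reactant end of the path, unless something else is named. The step as drawn carries a reaction energy of -3.5 kcal/mol at ωB97M-V/def2-TZVP//B3LYP-D3(BJ)/def2-SVP in the gas phase, in electronic energy, between the minima at the two ends of the path. The medium is a separate matter, taken here with two continuum treatments. At B3LYP-D3(BJ)/def2-SVP, in electronic energy, the SMD (solvation model based on density) continuum model of acetonitrile in place of the gas phase moves the barrier, counted from the reactant at its lowest located minimum, by 0.5 kcal/mol: the two values count as about the same. At B3LYP-D3(BJ)/def2-SVP, in electronic energy, the SMD (solvation model based on density) continuum model of toluene in place of the gas phase moves the barrier, counted from the reactant at its lowest located minimum, by 0.5 kcal/mol: the two values count as about the same. The height of the barrier is the remaining question. With the saddle point and the minima on both sides kept as optimised at B3LYP-D3(BJ)/def2-SVP, the barrier in electronic energy above the minimum at the reactant end of the path in the gas phase comes to 27.5 kcal/mol at B3LYP-D3(BJ)/def2-SVP, 29.4 kcal/mol at B3LYP/6-31G(d), 26.7 kcal/mol at B3LYP-D3(BJ)/6-31G(d), 35.1 kcal/mol at ωB97X-D/def2-TZVP and 34.9 kcal/mol at ωB97M-V/def2-TZVP. The blind forecast of 28.0 kcal/mol for the barrier in electronic energy above the minimum at the reactant end of the path at ωB97M-V/def2-TZVP//B3LYP-D3(BJ)/def2-SVP in the gas phase turned out 6.9 kcal/mol too low.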